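Let us start with what the forecaster has in front of it: the structures, the bonds that change, the level, the medium and what was asked. It has no number of the calculation, and neither do we yet.

On the board we put `COC[C@@H:7](C(=O)OC)[CH2:8][O:2][CH:1]=[O:4]>>COC[C:7](C(=O)OC)=[CH2:8].[O:2]=[CH:1][OH:4]`.

As drawn, from left to right, this step is an ester pyrolysis (syn elimination of an acid from a carboxylic or carbonic ester).

Let us read the drawing slowly. C7 carries H7, a methyl ester group, a methoxymethyl group and C8. C8 is a methylene end joined to O2, and O2 belongs to the formate, whose C1 is double-bonded to O4. Three drawn bonds change outright: H7-O4 forms, while H7-C7 and C8-O2 break. On the product side, C7-C8 rises to a double bond, O2-C1 rises to a double bond and C1-O4 drops to a single bond.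

Now the forecaster's reasoning. The forecaster reasoned that the ester group on C7 would make H7 more acidic. It reasoned that the same group should stabilise the partial negative character developing on C7. It also expected the forming double bond to conjugate with that carbonyl and stabilise the alkene. Both effects should lower the barrier relative to a plain formate of a simple alkyl alcohol. The forecaster judged the methoxymethyl group roughly neutral. For the geometry, the forecaster pictured H7 in transit between C7 and O4, with the new bond to O4 still stretched. It expected C8-O2 to be considerably elongated but still unbroken. The forecaster judged that the developing double bond and the partial charge separation would make the transition state neither markedly early nor late. It concluded that the transition state would be central.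

We go to the saddle point, where the calculation finds a single imaginary frequency of 1236i cm-1. In the optimised structure the reacting atoms form a ring of six atoms, and the non-reacting carbonyl group on C7 stands s-trans, its oxygen on the side of its bond to C7 away from the forming double bond C7-C8. What moves in the imaginary mode? H7-C7 makes up 52% of the stretching of the three forming and breaking bonds in the imaginary mode, H7-O4 makes up 46% of the stretching of the three forming and breaking bonds in the imaginary mode, and C8-O2 makes up 2% of the stretching of the three forming and breaking bonds in the imaginary mode. The path has a single stage.

The height of the climb comes next. The setting, unless another is named: enthalpy, ωB97M-V/def2-TZVP//B3LYP-D3(BJ)/def2-SVP, the gas phase, with a barrier measured from the reactant at its lowest located minimum. The calculation gives a barrier that comes to 41.2 kcal/mol in enthalpy above the reactant at its lowest located minimum at ωB97M-V/def2-TZVP//B3LYP-D3(BJ)/def2-SVP in the gas phase. The blind forecast of 41.0 kcal/mol for the barrier in enthalpy above the reactant at its lowest located minimum at ωB97M-V/def2-TZVP//B3LYP-D3(BJ)/def2-SVP in the gas phase turned out 0.2 kcal/mol too low, which counts as a hit. For the step as a whole we write down a reaction energy that comes to 12.9 kcal/mol in enthalpy between the separate, relaxed molecules of the two sides at ωB97M-V/def2-TZVP//B3LYP-D3(BJ)/def2-SVP in the gas phase.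

Back to the geometry, and to the hydrogen. The bond that H7 gives up starts with H7-C7 at 1.10 Å at the reactant end of the path and comes to H7-C7 at 1.47 Å at the transition state. For the bond that H7 takes up, the path has H7-O4 at 0.98 Å at the product end of the path and H7-O4 at 1.17 Å at the transition state. The forecast of 1.30 Å for H7-O4 turned out 0.13 Å too long.

On the other side of the ring, the carbon-oxygen bond of the ester starts with C8-O2 at 1.44 Å at the reactant end of the path and comes to C8-O2 at 1.80 Å at the transition state. The forecast of 2.02 Å for C8-O2 turned out 0.22 Å too long. Across C7-C8 the structure has an angle H7-C7-C8-O2 of -2° at the transition state.

Distances alone leave us wanting a measure on the bonds themselves. By bond order is meant the Wiberg bond order in the IAO basis, by charge the IAO charge, at B3LYP-D3(BJ)/def2-SVP. At the saddle point we read an H7-O4 bond order of 0.49 at the transition state, and the bond order of H7-C7 at the transition state, 0.33, is smaller than that of C8-O2, 0.52. Around the ring we add a C7-C8 bond order of 1.24 at the transition state, an O2-C1 bond order of 1.49 and a C1-O4 bond order of 1.43.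

How far has each bond come? H7-O4 stands at 61% of its change in bond order, H7-C7 stands at 65% of its change in bond order, and C8-O2 stands at 44% of its change in bond order. At the transition state, H7-C7 and H7-O4 are about equally far along, and at the transition state, C8-O2 is less advanced than H7-O4. On average the three forming and breaking bonds stand at 56% of their change in bond order at the transition state, with a synchronicity of 0.89 at the transition state. The blind forecast that the transition state would be central holds: the saddle point is central.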